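Read as drawn, the two reactants carry a carbonyl group each, and each carbonyl sits directly beside a reacting atom. In `CN(C)C(=O)[CH:7]=[N+:2]=[N-:6]` the dimethylamide group is attached to C7, the carbon end of a three-atom chain that runs from C7 through N2 to the terminal N6; N2 carries the formal positive charge and N6 the formal negative one. In `CC(=O)[C:3]#[CH:1]` the acetyl group is attached to C3, one carbon of the triple bond, while the other alkyne carbon, C1, carries only a hydrogen. The product `CC(=O)[C:3]1=[CH:1][C@@H:7](C(=O)N(C)C)[N:2]=[N:6]1` is a ring of five atoms in which the amide-bearing carbon is joined to the unsubstituted alkyne carbon and the terminal nitrogen to the acetyl-bearing one.

Two bonds therefore form: C7-C1 is a new bond between two carbon atoms, and N6-C3 is a new bond between nitrogen and carbon. In the drawn structures C7-N2 drops to a single bond, and the alkyne bond C1-C3 is left as the double bond of the ring. In the transition state the reacting atoms form a ring of five atoms.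

The drawings leave several matters open. Where along the path does the transition state lie? Do the two new bonds change together or one after the other? How high is the barrier, and where does the energy stand once the ring has closed?

Two conventions are needed to follow the path. For the electronic description, charges are IAO charges and bond orders are Wiberg bond orders in the IAO basis. For the energies, the level is B3LYP-D3(BJ)/def2-SVP in the gas phase and the energies are given in electronic energy, unless something else is named; a barrier is counted from the complex of the two partners.

On the position of the saddle point, the transition state comes at 29% of the stretch of the path in which the bonds change. The height of the path at that place corresponds to a 17.3 kcal/mol barrier in electronic energy above the complex of the two partners at B3LYP-D3(BJ)/def2-SVP in the gas phase. A single-point refinement on the same geometry yields a 19.5 kcal/mol barrier in electronic energy above the complex of the two partners at ωB97M-V/def2-TZVP//B3LYP-D3(BJ)/def2-SVP in the gas phase.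

Beyond the saddle point, the quantities to inspect are the two separations across the closing ring, one at the amide-bearing carbon and one at the terminal nitrogen, each with its bond order. In the calculation, at 48% of the stretch of the path in which the bonds change the electronic energy at B3LYP-D3(BJ)/def2-SVP in the gas phase is 8.3 kcal/mol above the complex of the two partners, with C7-C1 at 1.74 Å (bond order 0.77), N6-C3 at 2.37 Å (0.39).

What remains to be examined is the product end of the path, where both contacts can be set against ordinary single-bond values and the energy can be read relative to the starting complex. There, at 98% of that stretch the energy is -31.1 kcal/mol, with C7-C1 at 1.51 Å (bond order 1.01), N6-C3 at 1.54 Å (0.99).

The question of sequence has a direct computed answer for this case: along the path N6-C3 lags behind C7-C1.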